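`[H]/[N:8]=[C:1](/C=C)C[CH:4](C)[NH2:3]`

Take the bonds C4-C1, N3-N8, C4-N3 and C1-N8 in `[H]/[N:8]=[C:1](/C=C)C[CH:4](C)[NH2:3]>>C=C[C:1]1([NH:8][NH2:3])C[CH:4]1C`: which have to be made, and which broken? This step is classed by the bonds that change in it: a carbon-carbon bond forms, a nitrogen-nitrogen bond forms, a carbon-nitrogen bond breaks and a carbon-nitrogen double bond becomes a single bond; the other members are steps that start from one molecule, taken from two public data sets and computed anew, that share this pattern. Of a structure only the changing bonds, and which of them have an atom in common, decide on membership; 10 non-hydrogen atoms is the largest member's size.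

What do you start from? One open-chain molecule, an imine and a primary amine in the same skeleton. C1 is the imine carbon, and its partner N8 carries one hydrogen. Beyond N8, C1 bears a vinyl group and a methylene group. That methylene links C1 to C4, a carbon bearing a methyl group, one hydrogen and the amino nitrogen N3 with its two hydrogens.

Now, what changes? C4-N3 breaks, and the amino nitrogen N3 bonds to the imine nitrogen: N3-N8 forms. C4 bonds to the imine carbon: C4-C1 forms. C1-N8 drops to a single bond. Where do the reacting atoms stand at the saddle point? They form a ring of four atoms, running C1, N8, N3, C4.

And what do you end with? A cyclopropane, whose new ring is C1, C4 and the methylene carbon between them. C1 now bears the vinyl group and a hydrazinyl group, in which N8 holds one hydrogen and N3 two, while C4 bears the methyl group and one hydrogen.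

Barriers from the minimum at the reactant end of the path, in electronic energy, in the gas phase, on geometries optimised at B3LYP-D3(BJ)/def2-SVP. Between B3LYP/def2-SVP and B3LYP-D3(BJ)/def2-SVP this step's barrier moves by -1.1 kcal/mol: from 89.9 kcal/mol to 88.8 kcal/mol. For that change the class's median is -0.4 kcal/mol over 35 steps computed alike; eight of ten lie between -1.2 kcal/mol and +0.2 kcal/mol; this step lies inside that span. A small median move, -0.4 kcal/mol: the allowance is what to mind; what carries over to a next step computed alike is the barrier at B3LYP/def2-SVP plus the class's median, with an allowance of 0.8 kcal/mol, as an estimate of the barrier at B3LYP-D3(BJ)/def2-SVP: of the steps counted, eight of ten or more bear that out. On this step itself the barrier at B3LYP/def2-SVP lies 1.1 kcal/mol from the one at B3LYP-D3(BJ)/def2-SVP; the median added brings it to 89.5 kcal/mol, 0.7 kcal/mol away: within the allowance. This step belongs to the 35 steps counted.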